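How far along its path has the saddle point come when this tetrazole, with its ester and its fluorinated ring, gives up dinitrogen?

Let us take it slowly, and begin with what the reacting atoms carry in the drawing: `COC(=O)[c:8]1[n:2][n:6][n:9](-c2c(F)c(F)c(F)c(F)c2F)[n:7]1>>COC(=O)[C:8]#[N+:7][N-:9]c1c(F)c(F)c(F)c(F)c1F.[N:2]#[N:6]`. The left side is a single molecule, built on a five-membered ring of four nitrogens and one carbon. Go round that ring from C8 and you meet N2, N6, N9 and N7, and then C8 again. C8 is the one ring carbon, and it carries a methyl ester group, attached through the carbonyl carbon. N9 carries a pentafluorophenyl group, a benzene ring with fluorine on each of its five free positions, so two of those fluorines stand on the carbons next to the one bonded to N9. N2, N6 and N7 carry no substituent. The neighbours of C8 in the ring are N2 and N7, and the neighbours of N9 are N6 and N7, so N7 stands between the two substituted ring atoms.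

As drawn, from left to right, this step is a loss of dinitrogen from a 2,5-disubstituted tetrazole to a nitrile imine.

Now follow the labelled atoms from left to right. Two ring bonds are involved: C8-N2 breaks, and N9-N6 breaks. That cuts the ring into two fragments. N2 and N6 stay bonded to each other and leave as `[N:2]#[N:6]`, and in that molecule N6-N2 is drawn as a triple bond. The other fragment keeps C8, N7 and N9 as an open chain, `COC(=O)[C:8]#[N+:7][N-:9]c1c(F)c(F)c(F)c(F)c1F`. In this product C8-N7 is drawn as a triple bond, N7 bears a formal positive charge and N9 a formal negative charge. The ester group is still on C8 and the pentafluorophenyl group is still on N9, so the two substituents now stand at the two ends of that chain. As drawn, one molecule becomes two, and no bond forms between atoms that were apart in the ring. With the two breaking bonds named, the question is how far each of them has come at the saddle point, and where this step stands among its like.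

Counted from the minimum at the reactant end of the path, the energies are electronic, at B3LYP-D3(BJ)/def2-SVP in the gas phase; how far a bond has come is measured by the share made of its change in Wiberg bond order from end to end of the path. 30.1 kcal/mol is the barrier, +8.9 kcal/mol the reaction energy. The saddle point has C8-N2 at 1.77 Å (bond order 0.51) and N9-N6 at 2.35 Å (bond order 0.20). At the saddle point the two breaking bonds have come 72% of their way on the mean; its class, 328 steps computed alike, has a median of 68%, with eight of ten from 67% to 71%: this step lies at the upper edge of that span, within a point of its end. Up to a reaction energy of +20.2 kcal/mol, their median, these steps make up the less uphill half, with saddle points at a median of 68%; the other half at 68%: within a point of each other: in this class the two halves do not part; this step is of the less uphill half. Beside two other classes computed alike, from the most downhill on, each with its median reaction energy and the median of how far the bonds have come at its saddle points: 104 steps of the kind a 1,5-electrocyclisation of a C-vinyl azomethine ylide: -41.0 kcal/mol, 31%; 617 steps of the kind a hetero-Diels-Alder reaction of a diene with a heterodienophile: -15.4 kcal/mol, 43%; this step's own class, 328 steps: +20.2 kcal/mol, 68%. Within 3 points of the median of this step's class: there lie eight of ten or more of its steps, and so much a next step of the class has to allow for.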